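`CC(C)[C:3]#[N+:4][CH2-:5].Fc1cc(F)cc([C:6]#[N:9])c1`

The one thing that differs between these two reactions is the group on C6: a propyl group in one member, a 3,5-difluorophenyl group in the other. In one member C6 carries a chain of three carbons, in the other a ring with fluorine at two positions. The partner is identical in both, `CC(C)[C:3]#[N+:4][CH2-:5]`. The 3,5-difluorophenyl member is drawn as `CC(C)[C:3]#[N+:4][CH2-:5].Fc1cc(F)cc([C:6]#[N:9])c1>>CC(C)[C:3]1=[N:4][CH2:5][N:9]=[C:6]1c1cc(F)cc(F)c1`, and the propyl member as `CC(C)[C:3]#[N+:4][CH2-:5].CCC[C:6]#[N:9]>>CCC[C:6]1=[N:9][CH2:5][N:4]=[C:3]1C(C)C`.

Reading the drawings, two bonds form in each, C3-C6 and C5-N9, and the product holds a five-membered ring. The varied group therefore stands directly on a reacting atom: C6 gains a bond, and C6 is itself bonded to N9, the atom that gains the other new bond.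

What has to be known? How high is the barrier in each member, and does the swap on C6 touch it at all? The level is ωB97M-V/def2-TZVP//B3LYP-D3(BJ)/def2-SVP in the gas phase, the energies are given in electronic energy and a barrier is counted from the separated molecules, unless something else is named. For the barrier itself, going from the propyl member to the 3,5-difluorophenyl member lowers the barrier in electronic energy above the separated molecules at ωB97M-V/def2-TZVP//B3LYP-D3(BJ)/def2-SVP in the gas phase by 3.4 kcal/mol, from 8.3 kcal/mol to 4.9 kcal/mol.

A barrier is one figure per member, and the saddle point itself still has to be inspected. Two bonds need checking there: C3-C6, which ends on the carbon that carries the varied group, and then C5-N9, which ends on its neighbour. By bond order is meant the Wiberg bond order in the IAO basis, at B3LYP-D3(BJ)/def2-SVP.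

Where on the path does each saddle point stand? In the calculation, the transition state is early in both members. Does the new group on C6 shift C3-C6 in length or in progress, and does anything reach across to C5-N9? The two members are about the same in the C3-C6 distance, the C5-N9 distance, the share of its change in bond order that C3-C6 has made and the share of its change in bond order that C5-N9 has made, all at the transition state.

That leaves the end of the path, where the five-membered ring is complete. How do the two products compare with their starting molecules? The reaction energy in electronic energy between the separate, relaxed molecules of the two sides at ωB97M-V/def2-TZVP//B3LYP-D3(BJ)/def2-SVP in the gas phase for the propyl member, -64.3 kcal/mol, is higher than that for the 3,5-difluorophenyl member, -67.0 kcal/mol.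

A sceptic has one further question: does the difference between the barriers hang on the method behind the energies? The barrier in electronic energy above the separated molecules at B3LYP-D3(BJ)/def2-SVP in the gas phase for the propyl member, 5.4 kcal/mol, is higher than that for the 3,5-difluorophenyl member, 2.4 kcal/mol.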